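The bonds that have to be made and broken all lie in the four-membered ring of `C[C@@H:7]1[O:3][CH:6]=[C:8]1c1ccoc1>>C/[CH:7]=[C:8](/c1ccoc1)[CH:6]=[O:3]`. As drawn, from left to right, this step is a four-electron ring opening of a 2H-oxete. The reactant's ring consists of O3, C6, C8 and C7, with a double bond between C6 and C8 and single bonds along the rest of its perimeter. O3-C7 breaks, and no pair of atoms that was apart in the reactant becomes bonded. O3-C6 rises to a double bond, C8-C7 rises to a double bond, and C6-C8 drops to a single bond. The product is an unsaturated aldehyde with C6 as its carbonyl carbon and O3 as its carbonyl oxygen. C7 carries a methyl group and one hydrogen; it is a stereocentre in the reactant and an alkene carbon in the product. C6 carries one hydrogen. C8 carries a furan ring, attached through a carbon beta to the furan oxygen. The product is drawn with the methyl group and C6 cis across the C7-C8 double bond.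

Barriers are told in electronic energy, at B3LYP-D3(BJ)/def2-SVP; every barrier is taken from the reactant at its lowest located minimum; the geometries are those optimised in the gas phase, and a solvent model enters by single-point energies on them. From the gas phase to a conductor-like polarizable continuum model of acetonitrile this step's barrier goes from 29.4 kcal/mol to 27.8 kcal/mol: a change of -1.6 kcal/mol. In the class as counted, 318 steps, the median of the shifts is -1.7 kcal/mol, and -2.4 kcal/mol to -0.8 kcal/mol is the span of eight in ten; this step, itself counted, lies within that span. If a further step of this class is in question, take 1.7 kcal/mol off its barrier in the gas phase to estimate the one in the conductor-like model of acetonitrile; that estimate has a margin of 0.9 kcal/mol, the span's greatest distance from the median; what the margin covers is the shift's spread among the counted steps, not a model's error; more than half of the median shift is margin here (0.9 kcal/mol of 1.7 kcal/mol): the direction carries to a further step, the size much less so. With this step's own numbers the rule reads 29.4 kcal/mol less 1.7 kcal/mol, or 27.7 kcal/mol; in the conductor-like model of acetonitrile the calculation finds 27.8 kcal/mol, so that 0.1 kcal/mol lies between the two, inside the margin; with nothing taken off the gap would be 1.6 kcal/mol.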